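Question: for the cycloaddition `Br/[CH:7]=[CH:5]/[CH:4]=[CH2:2].C=CC(=O)[CH:3]=[CH2:8]>>C=CC(=O)[C@@H:3]1[C@@H:7](Br)[CH:5]=[CH:4][CH2:2][CH2:8]1`, how high is the barrier, how long are the two forming bonds at the saddle point, and where on the path does that saddle point lie?

The forecaster could see the two drawn reactants, the product, the list of bonds that change and the level asked for; it could see no energy, no distance and no bond order. What anyone reads off the drawing is this. Partner A is `[CH2:2]=[CH:4]/[CH:5]=[CH:7]/Br`, which bears C2, C4, C5 and C7, and partner B is `C=CC(=O)[CH:3]=[CH2:8]`, which bears C3 and C8. C7 carries the bromine and C2 is a methylene end; C3 stands next to the carbonyl group and C8 is again a methylene end. C2-C8 forms and C7-C3 forms, so a cyclohexene ring closes, with the bromine and the acyl group on neighbouring ring carbons.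

The forecaster reasoned that the carbonyl group would pull down the empty orbital of the ketone's vinyl group and weight it toward the outer carbon. It thought that the bromine would help the four-carbon partner only weakly, and that the unsubstituted end would be its more nucleophilic terminus. The forecaster concluded that the bond between the two methylene ends should be the shorter of the two at the saddle point. The bond between the two substituted carbons was expected to stay the longer one, where the forecaster pictured the bromine and the acyl group in each other's way. The saddle point itself was expected to come early on the path. For the barrier the forecaster argued that the exo arrangement would forgo any help from the carbonyl group and that the bromine would add resistance, so that the value should lie somewhat above that of a plain enone with an unsubstituted diene.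

Now the calculation, geometry first. The reacting atoms form a ring of six at an exo saddle point, which has the carbonyl group s-cis to the reacting double bond beside it and has a single imaginary frequency of 462i cm-1. The optimised structure shows a C2-C8 distance of 2.03 Å at the transition state. On this distance, the forecast of 2.12 Å for C2-C8 is 0.09 Å longer than the calculated value and counts as a hit. The other new bond appears with a C7-C3 distance of 2.58 Å. The forecast of 2.45 Å for C7-C3 is 0.13 Å shorter than the calculated value and counts as a hit.

How far have the bonds come? A word on the measure: the charges are IAO charges and the bond orders are of Wiberg's kind, in the IAO basis, at B3LYP-D3(BJ)/def2-SVP. By that measure C2-C8 stands at 47% of its change in bond order at the transition state, and C7-C3 stands at 22% of its change in bond order. Over the pair, the two forming bonds have made 35% of their change in bond order on average. As to the place of the saddle point on the path, the blind forecast that the transition state would be early holds: the saddle point is early.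

The energy remains, and its convention is needed: unless something else is named, an energy here is an electronic energy at ωB97M-V/def2-TZVP on geometries from B3LYP-D3(BJ)/def2-SVP in the gas phase, and a barrier is counted from the separated molecules. On the geometry level itself the calculation finds a 7.4 kcal/mol barrier in electronic energy above the separated molecules at B3LYP-D3(BJ)/def2-SVP in the gas phase. The single-point energy leads to a 14.9 kcal/mol barrier in electronic energy above the separated molecules at ωB97M-V/def2-TZVP//B3LYP-D3(BJ)/def2-SVP in the gas phase. Against that number, the blind forecast of 19.5 kcal/mol for the barrier in electronic energy above the separated molecules at ωB97M-V/def2-TZVP//B3LYP-D3(BJ)/def2-SVP in the gas phase lies 4.6 kcal/mol over the calculated value.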